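How high is the barrier for the step in which `C=[CH:9][CH3:5]` hands two hydrogens to `[O:6]=[C:8](O)O`, and how far does that number differ among three levels of theory?

Two bonds form, H9-C8 and H5-O6, and two break, C9-H9 and C5-H5. C5-C9 rises to a double bond, and C8-O6 drops to a single bond. The whole change is written `O[C:8](O)=[O:6].C=[CH:9][CH3:5]>>C=[C:9]=[CH2:5].O[CH:8](O)[OH:6]`. Both hydrogens leave one molecule, H9 from C9 and H5 from the neighbouring C5. Both arrive at the two ends of one carbon-oxygen double bond of the other molecule, the former H9 on C8 and the former H5 on O6. The products are `C=[C:9]=[CH2:5]` and `O[CH:8](O)[OH:6]`. At the saddle point, the reacting atoms C9, H9, C8, O6, H5 and C5 form a ring of six atoms.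

The saddle point and the minima on both sides were optimised at B3LYP-D3(BJ)/def2-SVP, and each other level here is a single point on those structures. How high does the saddle point stand, what separates the two sides of the step, and how far does the barrier shift with each other level?

Barriers are counted from the separated molecules; unless something else is named they are given in electronic energy, in the gas phase, at B3LYP-D3(BJ)/def2-SVP. For the saddle point of this step, the calculation finds a 76.4 kcal/mol barrier in electronic energy above the separated molecules at B3LYP-D3(BJ)/def2-SVP in the gas phase. For the two sides, it has a reaction energy in electronic energy between the separate, relaxed molecules of the two sides at B3LYP-D3(BJ)/def2-SVP in the gas phase that comes to 48.9 kcal/mol.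

What do the single points give? The first of them, M06-2X/def2-TZVP, yields an 81.7 kcal/mol barrier in electronic energy above the separated molecules at M06-2X/def2-TZVP//B3LYP-D3(BJ)/def2-SVP in the gas phase. The two sides then stand at a reaction energy in electronic energy between the separate, relaxed molecules of the two sides at M06-2X/def2-TZVP//B3LYP-D3(BJ)/def2-SVP in the gas phase that comes to 42.9 kcal/mol. As for the shift, in electronic energy in the gas phase, the change from B3LYP-D3(BJ)/def2-SVP to M06-2X/def2-TZVP//B3LYP-D3(BJ)/def2-SVP raises the barrier, counted from the separated molecules, by 5.3 kcal/mol.

The second single point uses ωB97M-V/def2-TZVP, and for the saddle point it yields an 83.3 kcal/mol barrier in electronic energy above the separated molecules at ωB97M-V/def2-TZVP//B3LYP-D3(BJ)/def2-SVP in the gas phase. For the two sides, this calculation has a reaction energy in electronic energy between the separate, relaxed molecules of the two sides at ωB97M-V/def2-TZVP//B3LYP-D3(BJ)/def2-SVP in the gas phase that comes to 45.3 kcal/mol. The shift here is plain as well: in electronic energy in the gas phase, the change from B3LYP-D3(BJ)/def2-SVP to ωB97M-V/def2-TZVP//B3LYP-D3(BJ)/def2-SVP raises the barrier, counted from the separated molecules, by 6.8 kcal/mol.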